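`C/[CH:1]=[C:8](/C)C[C:5](C)(C)[CH:6]=O`

Let us draw the ring of reacting atoms on the board: C1, C8, C5 and C6, four carbons in all. In the reactant `C/[CH:1]=[C:8](/C)C[C:5](C)(C)[CH:6]=O` only two sides of that ring are bonds. C1 and C8 are the two ends of the alkene. C5 is the carbon that bears two methyl groups, and it holds the aldehyde carbon C6. A methylene group links C8 to C5, but it stands outside the ring we are watching.

Now the product, `C[CH:1]([CH:6]=O)[C:8]1(C)C[C:5]1(C)C`. The aldehyde carbon sits on C1. C5 is bonded to C8, and with the methylene group these two carbons make a ring of three as drawn. So we can read the changes straight off the two drawings. C5-C8 forms, C6-C1 forms, C5-C6 breaks, and C8-C1 drops to a single bond. The formyl group leaves one carbon and arrives at another, while the carbon it leaves closes onto the other alkene end.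

What do we want to know? Where on the path does the transition state lie? Do the two new bonds change together, or one after the other? And how high is the climb?

We need two conventions on the board. For the bonds, bond orders are Wiberg bond orders in the IAO basis. For the energies, energies are given in electronic energy at B3LYP-D3(BJ)/def2-SVP in the gas phase, unless something else is named, and a barrier is counted from the minimum at the reactant end of the path.

We walk from the reactant end and stop at a point on the way up. The things to look at there are the distance from the aldehyde carbon to C1, the bond that still holds it to C5, and the gap across to C8. In the calculation, 26% into the stretch of the path in which the bonds change, the electronic energy at B3LYP-D3(BJ)/def2-SVP in the gas phase stands at 47.6 kcal/mol above the minimum at the reactant end of the path; C5-C8 is 2.24 Å long (bond order 0.03), C6-C1 is 1.93 Å long (0.35), C5-C6 is 1.76 Å long (0.82).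

Next comes the top itself, and our question of where it lies. According to the computed path, the transition state lies at 45% of the stretch of the path in which the bonds change. How far have the bond changes come there? Judged by how far the bond changes have come, the transition state is central.

Now we go over to the product side and look at the same three distances again, with an eye on the contact that closes the small ring. At this stop, 76% into the stretch of the path in which the bonds change, the electronic energy at B3LYP-D3(BJ)/def2-SVP in the gas phase stands at 44.7 kcal/mol above the minimum at the reactant end of the path; C5-C8 is 1.95 Å long (bond order 0.66), C6-C1 is 1.53 Å long (0.94), C5-C6 is 2.46 Å long (0.11).

That brings us to the question of sequence for the two new bonds. The calculation finds that along the path C5-C8 lags behind C6-C1. Is there any resting place between the two ends? For the shape of the profile, the path has a single stage.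

What remains is the height. The path's own top corresponds to a barrier of 66.2 kcal/mol in electronic energy above the minimum at the reactant end of the path at B3LYP-D3(BJ)/def2-SVP in the gas phase. A single-point energy on the same geometries yields a barrier of 70.2 kcal/mol in electronic energy above the minimum at the reactant end of the path at ωB97M-V/def2-TZVP//B3LYP-D3(BJ)/def2-SVP in the gas phase.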